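Which groups sit on the reacting atoms? In the six-membered ring of `C[c:6]1[n:11][n:7][cH:5][n:1][n:10]1`, C6 carries a methyl group and C5 a hydrogen. Two nitrogens lie between them on each side, N11 and N7 on one, N10 and N1 on the other. In `C[C:2]#[C:4]CC`, the triple bond joins C2, which carries a methyl group, to C4, which carries an ethyl group.

What does the step do to them? The reaction as drawn is `C[c:6]1[n:11][n:7][cH:5][n:1][n:10]1.CC[C:4]#[C:2]C>>CC[C:4]1=[C:2](C)[C@@:6]2(C)[N:11]=[N:7][C@@H:5]1[N:1]=[N:10]2`. The step drawn here, read from left to right, is a Diels-Alder reaction of an azine with an alkyne. Two bonds form, C6-C2 and C5-C4, and the drawn product has a double bond between C2 and C4, with N10-N1 and N11-N7 drawn as double bonds.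

How high should the climb be? The forecaster reasoned that the four ring nitrogens would pull electron density from the ring carbons. It expected the one methyl group on the ring to cost a little. The forecaster judged the alkyne to be a poor donor and the limiting partner. It expected the alkyl groups at both ends to get in the way of the forming bonds. It reasoned that the stiff pi system of the alkyne would resist the strong bending of the new ring carbons.

And how far down should the step lead? The forecaster reasoned that two strong carbon-carbon sigma bonds would be gained for two pi bonds and the stabilisation of the ring. It expected the two azo units and the new bicycle to temper that gain, and it still expected a distinctly downhill step.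

What does the calculation say about the climb? Unless the sentence names something else, read every energy as electronic energy at ωB97M-V/def2-TZVP on geometries from B3LYP-D3(BJ)/def2-SVP in the gas phase and every barrier as measured from the separated molecules. The step has a barrier that comes to 18.8 kcal/mol above the separated molecules, in electronic energy at ωB97M-V/def2-TZVP//B3LYP-D3(BJ)/def2-SVP in the gas phase. The blind forecast of 24.0 kcal/mol for the barrier in electronic energy above the separated molecules at ωB97M-V/def2-TZVP//B3LYP-D3(BJ)/def2-SVP in the gas phase lies 5.2 kcal/mol over the calculated value.

Where does that count begin? The two partners also form a complex at the reactant end of the path, and that minimum gives a barrier that comes to 25.3 kcal/mol above the complex of the two partners, in electronic energy at ωB97M-V/def2-TZVP//B3LYP-D3(BJ)/def2-SVP in the gas phase. How far apart do the two zeros lie? Counted from the complex of the two partners the barrier in electronic energy at B3LYP-D3(BJ)/def2-SVP in the gas phase is 8.8 kcal/mol higher than counted from the separated molecules. The depth of the complex is no sharp number here: in a double-zeta basis close partners borrow each other's basis functions, and that lowers both the complex and the transition state by a few kcal/mol against the separated molecules.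

What do other levels give on the same geometries? The barrier in electronic energy above the separated molecules in the gas phase, always with the saddle point and the minima on both sides as optimised at B3LYP-D3(BJ)/def2-SVP, comes to 14.7 kcal/mol at B3LYP-D3(BJ)/def2-SVP, 15.9 kcal/mol at M06-2X/6-31G(d), 12.3 kcal/mol at PBE0-D3(BJ)/def2-SVP, 21.1 kcal/mol at ωB97X-D/def2-TZVP and 18.8 kcal/mol at ωB97M-V/def2-TZVP. Each change of level has its own shift. In electronic energy in the gas phase, the change from B3LYP-D3(BJ)/def2-SVP to M06-2X/6-31G(d)//B3LYP-D3(BJ)/def2-SVP raises the barrier, counted from the separated molecules, by 1.2 kcal/mol. Then, in electronic energy in the gas phase, the change from B3LYP-D3(BJ)/def2-SVP to PBE0-D3(BJ)/def2-SVP//B3LYP-D3(BJ)/def2-SVP lowers the barrier, counted from the separated molecules, by 2.4 kcal/mol. The third shift completes the set: in electronic energy in the gas phase, the change from B3LYP-D3(BJ)/def2-SVP to ωB97X-D/def2-TZVP//B3LYP-D3(BJ)/def2-SVP raises the barrier, counted from the separated molecules, by 6.4 kcal/mol.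

What does a surrounding medium do to the barrier? The two models of one solvent come first. At B3LYP-D3(BJ)/def2-SVP, in electronic energy, a conductor-like polarizable continuum model of toluene in place of the gas phase moves the barrier, counted from the separated molecules, by 0.1 kcal/mol: the two values count as about the same. Beside it, at B3LYP-D3(BJ)/def2-SVP, in electronic energy, the SMD (solvation model based on density) continuum model of toluene in place of the gas phase raises the barrier, counted from the separated molecules, by 3.6 kcal/mol. Then come the two models of the other solvent. At B3LYP-D3(BJ)/def2-SVP, in electronic energy, a conductor-like polarizable continuum model of acetonitrile in place of the gas phase moves the barrier, counted from the separated molecules, by 0.5 kcal/mol: the two values count as about the same. Its partner completes the four: at B3LYP-D3(BJ)/def2-SVP, in electronic energy, the SMD (solvation model based on density) continuum model of acetonitrile in place of the gas phase raises the barrier, counted from the separated molecules, by 2.3 kcal/mol.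

Where does the step lead? The path shows a reaction energy of -25.7 kcal/mol between the minima at the two ends of the path, in electronic energy at B3LYP-D3(BJ)/def2-SVP in the gas phase. It also shows a reaction energy of -28.4 kcal/mol between the minima at the two ends of the path, in electronic energy at ωB97M-V/def2-TZVP//B3LYP-D3(BJ)/def2-SVP in the gas phase. The two sides have a reaction energy of -37.8 kcal/mol between the separate, relaxed molecules of the two sides, in electronic energy at ωB97M-V/def2-TZVP//B3LYP-D3(BJ)/def2-SVP in the gas phase. The blind forecast of -30.0 kcal/mol for the reaction energy in electronic energy between the separate, relaxed molecules of the two sides at ωB97M-V/def2-TZVP//B3LYP-D3(BJ)/def2-SVP in the gas phase lies 7.8 kcal/mol over the calculated value.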